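The forecaster had the structures in front of it and no number from the calculation. The step as drawn is `C1CC12[CH:8]=[CH:7][CH:2]=[CH:5]2.Clc1ccccc1[CH:9]=[O:4]>>Clc1ccccc1[C@H:9]1[C@@H:8]2C3(CC3)[C@@H:5]([CH:2]=[CH:7]2)[O:4]1`.

Read from the drawing, C8 and C5 are the two ends of the diene in a five-membered ring. The ring carbon between them carries a spiro cyclopropane. C9 is the aldehyde carbon, and its aryl ring has a chlorine ortho to it. Two bonds form, C8-C9 and C5-O4, and they close a new ring of six atoms: C8, C7, C2, C5, O4 and C9. C7-C2 rises to a double bond, while C8-C7, C2-C5 and C9-O4 each drop to a single bond.

As drawn, from left to right, this step is a hetero-Diels-Alder reaction of a diene with a heterodienophile.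

Partner A is `[CH:7]1=[CH:8]C2([CH:5]=[CH:2]1)CC2`, which bears C2, C5, C7 and C8, and partner B is `[O:4]=[CH:9]c1ccccc1Cl`, which bears O4 and C9.

What should the step cost? The forecaster reasoned that a carbonyl would be a poor dienophile toward a diene of this kind. It thought the chlorine would help only a little by lowering the empty orbital of the carbonyl. It reasoned that the spiro ring would enrich the diene only slightly. The forecaster concluded that the step should be costly, and it assumed that no Lewis acid would be there to help.

What should the transition state look like? The forecaster reasoned that the carbonyl carbon would be the electrophilic site. It expected C5-O4 to be the clearly longer of the two forming bonds. The forecaster expected the reaction to release some energy, and it concluded that the transition state should be central.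

How long are the forming bonds at the saddle point? The optimised structure, which has a single imaginary frequency of 555i cm-1, shows a C8-C9 distance of 1.97 Å at the transition state. The forecast of 2.05 Å for C8-C9 turned out 0.08 Å too long, which counts as a hit. The oxygen end of the new ring stands at a C5-O4 distance of 1.99 Å. The forecast of 2.30 Å for C5-O4 turned out 0.31 Å too long.

How does the motion over the saddle point divide between these bonds? C8-C9 makes up 68% of the stretching of the two forming bonds in the imaginary mode, and C5-O4 makes up 32% of the stretching of the two forming bonds in the imaginary mode. Along the path the bonds change in one stage, and the path finishes at a C8-C9 distance of 1.58 Å at the product end of the path and a C5-O4 distance of 1.46 Å.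

How far have the bonds come at the saddle point? Charges are IAO charges and bond orders are Wiberg bond orders in the IAO basis, at B3LYP-D3(BJ)/def2-SVP. The two new bonds stand at a C8-C9 bond order of 0.52 at the transition state and a C5-O4 bond order of 0.40. Within the diene the calculation has a C7-C2 bond order of 1.51, a C8-C7 bond order of 1.28 and a C2-C5 bond order of 1.34. The carbonyl of partner B comes in at a C9-O4 bond order of 1.34. C8-C9 has made 55% of its change in bond order, and C5-O4 has made 44% of its change in bond order. The two forming bonds have made 49% of their change in bond order on average. The blind forecast that the transition state would be central holds: this is a central transition state.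

What remains is the energy. Energies are given in electronic energy at PBE0-D3(BJ)/def2-TZVP//B3LYP-D3(BJ)/def2-SVP in the gas phase and a barrier is counted from the separated molecules, unless something else is named. Over the whole step the calculation arrives at a reaction energy that comes to -8.9 kcal/mol in electronic energy between the separate, relaxed molecules of the two sides at PBE0-D3(BJ)/def2-TZVP//B3LYP-D3(BJ)/def2-SVP in the gas phase.

The barrier can be taken apart into distortion and interaction. The 25.8 kcal/mol of electronic energy to distort partner A, the 16.1 kcal/mol of electronic energy to distort partner B and the electronic interaction energy of -25.4 kcal/mol between them add up to the barrier of 16.5 kcal/mol in electronic energy above the separated molecules at B3LYP-D3(BJ)/def2-SVP in the gas phase. Of the two distortions, the electronic distortion energy of partner A at B3LYP-D3(BJ)/def2-SVP in the gas phase, 25.8 kcal/mol, is larger than that of partner B, 16.1 kcal/mol.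

How high is the barrier across the methods applied to these structures? With the saddle point and the minima on both sides kept as optimised at B3LYP-D3(BJ)/def2-SVP, the barrier in electronic energy above the separated molecules in the gas phase comes to 16.5 kcal/mol at B3LYP-D3(BJ)/def2-SVP, 25.7 kcal/mol at B3LYP/6-31G(d), 17.4 kcal/mol at M06-2X/6-31G(d), 22.0 kcal/mol at ωB97X-D/def2-TZVP and 16.1 kcal/mol at PBE0-D3(BJ)/def2-TZVP. The blind forecast of 25.0 kcal/mol for the barrier in electronic energy above the separated molecules at PBE0-D3(BJ)/def2-TZVP//B3LYP-D3(BJ)/def2-SVP in the gas phase turned out 8.9 kcal/mol too high.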